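`Cl[C:4]#[N+:7][N-:1]c1ccccc1.COC[C:2]#[N:6]`

Can you walk me through how these two molecules join up into one ring?

Gladly, and let us begin with the ring of five atoms in which the bonds change: C4, N7 and N1 from one molecule, C2 and N6 from the other. Here is the reaction as drawn, with those labels on the atoms: `Cl[C:4]#[N+:7][N-:1]c1ccccc1.COC[C:2]#[N:6]>>COC[c:2]1[n:1](-c2ccccc2)[n:7][c:4](Cl)[n:6]1`. As drawn, from left to right, this step is a 1,3-dipolar cycloaddition of a nitrile imine to a nitrile.

Read the left side slowly. In the first molecule, a chlorine stands on C4, C4 is joined to N7 by a triple bond, and N7 is joined to N1. N7 carries the formal positive charge and N1 the formal negative charge, and N1 also bears the phenyl group. In the second molecule, C2 is joined to N6 by a triple bond, and C2 bears the methoxymethyl group.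

Now read the right side. The same five atoms stand in one ring, in the sequence C2, N1, N7, C4, N6 and back to C2. The phenyl group stays on N1, the chlorine on C4 and the methoxymethyl group on C2. Comparing the two sides, you can pick out what must be made: two bonds form, C4-N6 and N1-C2. Neither C4-N7 nor N6-C2 is drawn as a triple bond on the right, and the formal charges on N7 and N1 are gone from the drawing.

That much comes from the structures alone. For the rest we need the calculation, and two conventions go with it. The level is B3LYP-D3(BJ)/def2-SVP in the gas phase and the energies are given in electronic energy, unless something else is named; a barrier is counted from the complex of the two partners. The bond orders are of Wiberg's kind, in the IAO basis and the charges are IAO charges.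

Now follow the path from the left side to the right, and keep your eye on the atoms of the two new bonds. For C4 and N6, and for N1 and C2, at 2% of the stretch of the path in which the bonds change the electronic energy at B3LYP-D3(BJ)/def2-SVP in the gas phase is 6.6 kcal/mol above the complex of the two partners, with C4-N6 at 2.47 Å (bond order 0.08), N1-C2 at 2.60 Å (0.06).

Where does the transition state lie? The transition state comes at 28% of the stretch of the path in which the bonds change. How high does it stand? The calculation finds a barrier of 8.9 kcal/mol in electronic energy above the complex of the two partners at B3LYP-D3(BJ)/def2-SVP in the gas phase. Beside it stands a barrier of 10.8 kcal/mol in electronic energy above the complex of the two partners at ωB97M-V/def2-TZVP//B3LYP-D3(BJ)/def2-SVP in the gas phase.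

How far have the bond changes come at that point? Judged by how far the bond changes have come at the transition state, 17% on average (under 40% early, over 60% late), the transition state is early; the per cent of the stretch says where it lies on the way, which is another measure. Along the path the bonds change in one stage.

Now turn back to C4-N6 and N1-C2, the two bonds of the new ring that you picked out from the drawing. For these two, at 98% of the stretch of the path in which the bonds change the electronic energy at B3LYP-D3(BJ)/def2-SVP in the gas phase is 54.1 kcal/mol below the complex of the two partners, with C4-N6 at 1.38 Å (bond order 1.24), N1-C2 at 1.46 Å (1.16).

Note that the point at 98% of that stretch is not the path's end: its energy stands 20.9 kcal/mol above the minimum at the product end of the path. The calculation gives a reaction energy of -75.0 kcal/mol in electronic energy between the minima at the two ends of the path at B3LYP-D3(BJ)/def2-SVP in the gas phase.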